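In `F[C:4]1=[CH:1][C@@H:5](c2ccccc2)[N:9]=[N:8][CH2:2]1>>F[C:4](/[CH:1]=[CH:5]\c1ccccc1)=[CH2:2].[N:9]#[N:8]`, the six-membered ring carries a phenyl group on C5, which is bonded to N9, and a fluorine on C4, the alkene carbon next to the methylene carbon C2, which is bonded to N8. The step drawn here, read from left to right, is a retro-Diels-Alder loss of dinitrogen from a 3,6-dihydropyridazine to a diene. As drawn, C5-N9 and C2-N8 break, C1-C4 drops to a single bond, and C5-C1 and C4-C2 rise to double bonds, while N8-N9 rises to the triple bond of dinitrogen.

From the structures one would expect the phenyl group to favour this fragmentation. The forecaster reasoned that partial radical or cationic character at C5 would spread into the benzene ring as C5-N9 lengthened. It reasoned that the new C1-C5 double bond would be conjugated with the phenyl group. The forecaster argued that the departing dinitrogen would supply the greatest driving force. It reasoned that trading two carbon-nitrogen single bonds and a nitrogen-nitrogen double bond for a triple bond and a conjugated diene would be a net gain.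

Barriers are counted from the reactant at its lowest located minimum; unless something else is named they are given in electronic energy, in the gas phase, at ωB97M-V/def2-TZVP//B3LYP-D3(BJ)/def2-SVP. For the saddle point of this step, the calculation gives a barrier of 13.0 kcal/mol in electronic energy above the reactant at its lowest located minimum at ωB97M-V/def2-TZVP//B3LYP-D3(BJ)/def2-SVP in the gas phase. As to the height of that saddle point, the blind forecast of 24.0 kcal/mol for the barrier in electronic energy above the reactant at its lowest located minimum at ωB97M-V/def2-TZVP//B3LYP-D3(BJ)/def2-SVP in the gas phase was 11.0 kcal/mol too high.

The bare electronic energy is only the starting point for the other kinds of energy. The zero-point term comes next. Including it leaves a barrier of 11.1 kcal/mol in electronic energy with zero-point energy above the reactant at its lowest located minimum at ωB97M-V/def2-TZVP//B3LYP-D3(BJ)/def2-SVP in the gas phase. Enthalpy is the following step along this line. Here the figure is a barrier of 11.2 kcal/mol in enthalpy above the reactant at its lowest located minimum at ωB97M-V/def2-TZVP//B3LYP-D3(BJ)/def2-SVP in the gas phase.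

The free energy of activation is the free energy of the saddle point minus that of the reactant, with enthalpy and entropy terms both included. The value for this step is a barrier of 11.3 kcal/mol in free energy (harmonic, 1 atm) above the reactant at its lowest located minimum at ωB97M-V/def2-TZVP//B3LYP-D3(BJ)/def2-SVP in the gas phase. Seen as a shift, going from electronic energy to free energy (harmonic, 1 atm) at B3LYP-D3(BJ)/def2-SVP in the gas phase lowers the barrier, counted from the reactant at its lowest located minimum, by 1.7 kcal/mol. The treatment of the low modes is the next point to examine. With that treatment the step has a barrier of 11.0 kcal/mol in free energy (low modes after Grimme, 1 atm) above the reactant at its lowest located minimum at ωB97M-V/def2-TZVP//B3LYP-D3(BJ)/def2-SVP in the gas phase. The standard state remains. For that choice the calculation lists a barrier of 11.3 kcal/mol in free energy (harmonic, 1 M) above the reactant at its lowest located minimum at ωB97M-V/def2-TZVP//B3LYP-D3(BJ)/def2-SVP in the gas phase, and beside it a barrier of 11.0 kcal/mol in free energy (low modes after Grimme, 1 M) above the reactant at its lowest located minimum at ωB97M-V/def2-TZVP//B3LYP-D3(BJ)/def2-SVP in the gas phase.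

What remains is where the step leads. The path ends with a reaction energy in electronic energy between the minima at the two ends of the path at B3LYP-D3(BJ)/def2-SVP in the gas phase that comes to -35.5 kcal/mol. Beside it stands a reaction energy in electronic energy between the minima at the two ends of the path at ωB97M-V/def2-TZVP//B3LYP-D3(BJ)/def2-SVP in the gas phase that comes to -38.8 kcal/mol. The final figure is a reaction energy in electronic energy between the separate, relaxed molecules of the two sides at ωB97M-V/def2-TZVP//B3LYP-D3(BJ)/def2-SVP in the gas phase that comes to -37.6 kcal/mol. The blind forecast of -43.0 kcal/mol for the reaction energy in electronic energy between the separate, relaxed molecules of the two sides at ωB97M-V/def2-TZVP//B3LYP-D3(BJ)/def2-SVP in the gas phase was 5.4 kcal/mol too low.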